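The groups at the reacting atoms can be read straight off the drawing: `COC[CH2:9][OH:8].CC/[CH:3]=[N:5]/C>>COC[CH:9]=[O:8].CC[CH2:3][NH:5]C`.

As drawn, from left to right, this step is an uncatalysed transfer of two hydrogens from an alcohol to an imine.

The alcohol `COC[CH2:9][OH:8]` is a short chain: a methoxy group, then a methylene carbon, then C9. C9 carries the hydroxyl oxygen O8, with H8 on that oxygen, and H9 is one of the two hydrogens on C9. The oxygen of the methoxy group stands one carbon away from C9. The imine `CC/[CH:3]=[N:5]/C` has C3 doubly bonded to N5. C3 carries an ethyl group and one hydrogen, and N5 carries a methyl group. On the product side stand the aldehyde `COC[CH:9]=[O:8]` and the amine `CC[CH2:3][NH:5]C`. Two bonds are new there: H9-C3 forms and H8-N5 forms. Two bonds are gone: H9-C9 breaks and O8-H8 breaks. C9-O8 rises to a double bond, and C9 is now the aldehyde carbon, with one hydrogen on it and the methylene carbon of the methoxy end as its neighbour. C3-N5 drops to a single bond. C3 now has two hydrogens, the former H9 and the one it started with, beside the ethyl group. N5 now carries the former H8, its methyl group and C3.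

One set of geometries, optimised at B3LYP-D3(BJ)/def2-SVP, serves both levels; a reaction energy is the difference between the separate, relaxed molecules of the two sides; electronic energies in the gas phase are used throughout. At B3LYP-D3(BJ)/def2-SVP this step's reaction energy is -0.2 kcal/mol; at B3LYP-D3(BJ)/def2-TZVP it is 1.2 kcal/mol; the shift is +1.4 kcal/mol; the reaction energy's sign turns between the two levels. Among the 168 steps counted for this class, shifts run from +1.2 kcal/mol to +3.2 kcal/mol in eight cases of ten, with a median of +2.1 kcal/mol; this step is among those counted and lies inside that span. Given a further step of the class, add 2.1 kcal/mol to the value at B3LYP-D3(BJ)/def2-SVP, and the result estimates that step's reaction energy at B3LYP-D3(BJ)/def2-TZVP; 1.1 kcal/mol is the margin (how far that span reaches from its median); what the margin covers is the shift's spread among the counted steps, not the error of either level. Applied to this step, the rule turns -0.2 kcal/mol into 1.9 kcal/mol (plus 2.1 kcal/mol), where B3LYP-D3(BJ)/def2-TZVP gives 1.2 kcal/mol, a gap of 0.7 kcal/mol, inside the margin.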